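A: Take `Fc1cc(F)cc([C@@H:7]([CH:5]=[CH2:4])[S:3][C:6]#[N:9])c1>>Fc1cc(F)cc(/[CH:7]=[CH:5]/[CH2:4][N:9]=[C:6]=[S:3])c1`. C7 carries the 3,5-difluorophenyl group, the vinyl carbons C5 and C4, and the sulfur S3. S3 holds the cyano carbon C6, whose other end is N9. The partner `[CH2:4]=[CH:5][C@@H:7]([S:3][C:6]#[N:9])C1CCCC1` has a cyclopentyl group on C7 in place of the aryl ring.

B: Then the varied group stands on an atom that loses a bond?

A: Yes. S3-C7 breaks and N9-C4 forms, while C7-C5 and S3-C6 rise to double bonds, C5-C4 drops to a single bond and C6-N9 drops from a triple to a double bond. The reacting atoms form a ring of six atoms at the transition state.

B: What would one expect from a change at that position?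

A: The forecaster pictured C7 as planar and electron-deficient at the transition state. It argued that the aryl ring should conjugate with the forming C7-C5 double bond and spread that deficiency over the ring. The cyclopentyl group would offer no such conjugation. The two fluorines should weaken this help and trim the margin. The forecaster expected the 3,5-difluorophenyl member to have the lower barrier, and it guessed a size for the gap.

B: Barriers are counted from the reactant at its lowest located minimum; unless something else is named they are given in electronic energy, in the gas phase, at ωB97M-V/def2-TZVP//B3LYP-D3(BJ)/def2-SVP. On the direction of the effect, the blind forecast that the 3,5-difluorophenyl member would have the lower barrier holds: the barrier in electronic energy above the reactant at its lowest located minimum at ωB97M-V/def2-TZVP//B3LYP-D3(BJ)/def2-SVP in the gas phase for the cyclopentyl member, 24.8 kcal/mol, is higher than that for the 3,5-difluorophenyl member, 22.8 kcal/mol. The blind forecast of 2.0 kcal/mol for the gap by which the 3,5-difluorophenyl member would lie below the other, both barriers taken in electronic energy above the reactant at its lowest located minimum at ωB97M-V/def2-TZVP//B3LYP-D3(BJ)/def2-SVP in the gas phase, came out exactly right, which counts as a hit.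

A: Read from one member to the other, the barrier in electronic energy above the reactant at its lowest located minimum at ωB97M-V/def2-TZVP//B3LYP-D3(BJ)/def2-SVP in the gas phase of the 3,5-difluorophenyl member lies 2.0 kcal/mol below that of the cyclopentyl member.

B: The group stands on C7, and S3-C7 is the bond that C7 gives up. How long is it at each transition state?

A: By bond order is meant the Wiberg bond order in the IAO basis, by charge the IAO charge, at B3LYP-D3(BJ)/def2-SVP. The calculation shows N9-C4 at 2.24 Å and S3-C7 at 2.65 Å at the transition state of the 3,5-difluorophenyl member, and beside it stands N9-C4 at 2.18 Å and S3-C7 at 2.66 Å at the transition state of the cyclopentyl member. The two members are about the same in the S3-C7 distance, the charge on N9 and the charge on C4, all at the transition state.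

B: And the forming bond, N9-C4?

A: N9-C4 at the transition state of the 3,5-difluorophenyl member, 2.24 Å, is longer than that bond at the transition state of the cyclopentyl member, 2.18 Å. S3-C7 is further along than N9-C4 at the transition state of the 3,5-difluorophenyl member, and at the transition state of the cyclopentyl member, S3-C7 is further along than N9-C4. The transition state is central in both members.

B: What charges sit on S3 and C7, the two atoms that part?

A: The optimised structures place -0.02 e on S3 at the transition state of the 3,5-difluorophenyl member and -0.05 e on C7. Beside them stand -0.04 e on S3 at the transition state of the cyclopentyl member and -0.03 e on C7.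

B: Where does each step end?

A: The reaction energy in electronic energy between the reactant and the product, each at its lowest located minimum at ωB97M-V/def2-TZVP//B3LYP-D3(BJ)/def2-SVP in the gas phase for the 3,5-difluorophenyl member, -8.2 kcal/mol, is lower than that for the cyclopentyl member, -4.4 kcal/mol.

B: Does the N9-C4 distance at the transition state go along with the barrier here?

A: In this pair the lower barrier in electronic energy above the reactant at its lowest located minimum at ωB97M-V/def2-TZVP//B3LYP-D3(BJ)/def2-SVP in the gas phase goes with the longer N9-C4 distance at the transition state.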